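Which bonds have to be made and broken in `CC(=O)N(C)[C:10](C)=[CH2:6].C[C:7](=[O:5])[O:2][OH:3]>>CC(=O)N(C)[C@@:10]1(C)[CH2:6][O:3]1.C[C:7]([OH:5])=[O:2]`, and how far does the barrier of this step depend on the kind of calculation?

The step drawn here, read from left to right, is an epoxidation of an alkene by a peracid (the Prilezhaev reaction).

Take the bonds that have to be made. C6-O3 forms and C10-O3 forms, so O3 ends up bonded to both carbons of the alkene. H3-O5 forms as well. Two bonds have to break: O3-H3 and O3-O2. That leaves three bonds whose order changes as drawn. C6-C10 drops to a single bond, C7-O5 drops to a single bond, and O2-C7 rises to a double bond.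

Now look at the molecules that carry these atoms. The alkene, `[CH2:6]=[C:10](C)N(C)C(C)=O`, is an enamide. Its double bond joins C6, a methylene end with two hydrogens, to C10. C10 carries a methyl group and the amide nitrogen. That nitrogen carries a methyl group of its own and an acetyl group. The partner, `C[C:7](=[O:5])[O:2][OH:3]`, is peracetic acid. Its chain of atoms runs from C7 through O2 to O3, and O3 carries H3. C7 carries a methyl group and is double-bonded to O5.

What is new in `CC(=O)N(C)[C@@:10]1(C)[CH2:6][O:3]1` is a three-membered ring of C6, C10 and O3. C10 keeps its methyl group and the amide nitrogen, and C6 keeps its two hydrogens. The other product, `C[C:7](=[O:2])[OH:5]`, is acetic acid: the former H3 is bonded to O5, and O2 is the carbonyl oxygen.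

The geometries come from B3LYP-D3(BJ)/def2-SVP; the barriers, electronic energies in the gas phase, count from the separated molecules. At M06-2X/def2-TZVP this step's barrier is 23.6 kcal/mol, at ωB97M-V/def2-TZVP 20.2 kcal/mol: a move by -3.4 kcal/mol. Its class, 149 steps computed alike, has a median of -3.9 kcal/mol for that change, with eight of ten from -4.4 kcal/mol to -3.1 kcal/mol: this step lies inside that span. In eight of ten or more of these steps the class's median, added to the barrier at M06-2X/def2-TZVP, gave the barrier at ωB97M-V/def2-TZVP to within 0.8 kcal/mol: on a next step of the class computed alike allow for that much. For this step too the sum came within the allowance: 19.7 kcal/mol, 0.5 kcal/mol from its barrier at ωB97M-V/def2-TZVP.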